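In `C[C@@H:9]1[CH2:3][C@@H:8]2[CH:1]=[CH:4][C@H:7]1[CH:11]=[CH:2]2>>C[CH:9]=[CH2:3].[cH:8]1[cH:1][cH:4][cH:7][cH:11][cH:2]1`, the bonds to be broken are C8-C3 and C7-C9. The step drawn here, read from left to right, is a retro-Diels-Alder loss of an alkene from a bicyclooctadiene to an arene. The reactant `C[C@@H:9]1[CH2:3][C@H:8]2[CH:2]=[CH:11][C@@H:7]1[CH:4]=[CH:1]2` has two bridgeheads, C7 and C8, each bearing one hydrogen and joined by three two-carbon bridges: C3 and C9, saturated; C1 and C4, drawn double; C2 and C11, drawn double. C9 carries the methyl group and one hydrogen, and C3 is a methylene carbon. The saturated bridge becomes propene `[CH2:3]=[CH:9]C`, in which C9-C3 rises to a double bond. The six carbons C8, C1, C4, C7, C11 and C2 make up the ring of benzene `[cH:8]1[cH:1][cH:4][cH:7][cH:11][cH:2]1`; C1-C4 and C11-C2, drawn double in the reactant, become ring bonds of the arene, as do C8-C1, C8-C2, C4-C7 and C7-C11, drawn single there. The geometries are those optimised in the gas phase, and a solvent model enters by single-point energies on them; barriers are heights above the reactant at its lowest located minimum; the barriers told here are electronic energies, all at B3LYP-D3(BJ)/def2-SVP. This step's barrier is 28.5 kcal/mol in the gas phase and 28.1 kcal/mol in a conductor-like polarizable continuum model of acetonitrile; the shift with the change of medium is -0.4 kcal/mol. Among the steps counted for the class, 158 in all, the same change of medium shifts the barrier by -0.7 kcal/mol in the median, and by -1.2 kcal/mol to -0.1 kcal/mol in eight of ten; this step belongs to those counted and lies within that span. As for a further step of this class, the barrier in the conductor-like model of acetonitrile is estimated as the one in the gas phase less 0.7 kcal/mol, in most cases within 0.6 kcal/mol, the span's greatest distance from the median; the margin tells how well the one medium's barrier can stand in for the other's, nothing on the continuum model's accuracy; more than half of the median shift is margin here (0.6 kcal/mol of 0.7 kcal/mol): the direction carries to a further step, the size much less so. With this step's own numbers the rule reads 28.5 kcal/mol less 0.7 kcal/mol, or 27.8 kcal/mol; in the conductor-like model of acetonitrile the calculation finds 28.1 kcal/mol; the two lie 0.3 kcal/mol apart, inside the margin; the barrier in the gas phase, left as it is, lies 0.4 kcal/mol from the value computed in the conductor-like model of acetonitrile.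

How often such an estimate holds was counted on some computed cases of the class; for further cases it may hold less often.

On the same geometries the more reliable ωB97M-V/def2-TZVP gives this step a gas-phase barrier of 35.5 kcal/mol.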